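Three bonds have to be made or broken, and this drawing labels them: `CC(C)C[CH2:3][CH2:1][S@@+:2](C)[CH2-:8]>>C[S:2][CH3:8].CC(C)C[CH:3]=[CH2:1]`.

The step drawn here, read from left to right, is an alpha',beta elimination of a free sulfonium ylide over five centres, the ylide carbon taking the beta hydrogen, giving an alkene and a sulfide.

The starting molecule is a sulfonium ylide. S2 carries the formal positive charge and three carbons: a methyl group, the methylene C8 with the formal negative charge, and C1 of a carbon chain. C1 is a methylene joined to C3, and C3 is a methylene bearing H3, a second hydrogen and an isobutyl group. H3 passes from C3 to C8: H3-C8 forms and H3-C3 breaks. C1-S2 breaks too, and C3-C1 rises to a double bond. C8 ends as a methyl group on S2, a neutral sulfur with two carbons, in dimethyl sulfide, `CSC`. The alkene `[CH2:1]=[CH:3]CC(C)C` has C1 as its methylene end and C3 as a carbon with one hydrogen and the isobutyl group.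

The level is B3LYP-D3(BJ)/def2-SVP throughout, and the kind of energy is electronic; a solvent model enters by single points alone, on the geometries optimised in the gas phase; each barrier stands above the reactant at its lowest located minimum.

This step has a barrier of 11.4 kcal/mol in the gas phase and one of 13.1 kcal/mol in a conductor-like polarizable continuum model of acetonitrile, a shift of +1.7 kcal/mol with the change of medium.

With 62 steps of this class counted, a median shift of +1.2 kcal/mol is found, and a span of +0.3 kcal/mol to +2.2 kcal/mol for eight of ten; this step belongs to those counted and lies within that span.

If a further step of this class is in question, to get the barrier in the conductor-like model of acetonitrile, add 1.2 kcal/mol to the one in the gas phase; the margin on that is 1.0 kcal/mol, the span's greatest distance from the median; the margin speaks of the shift alone and leaves open whether the continuum model is right; the margin of this class is larger than half of its median shift (1.0 kcal/mol against 1.2 kcal/mol): in eight of ten counted steps the barrier shifts the same way, by +0.3 kcal/mol at one end and +2.2 kcal/mol at the other, so the class gives the direction and not the size.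

On the present step 11.4 kcal/mol plus 1.2 kcal/mol comes out at 12.6 kcal/mol, beside 13.1 kcal/mol computed in the conductor-like model of acetonitrile, so that 0.5 kcal/mol lies between the two, inside the margin; had nothing been added, 1.7 kcal/mol would lie between the two. This step's gas-phase barrier is better taken from ωB97M-V/def2-TZVP, which on the same geometries gives 20.2 kcal/mol.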